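One bond has to be made and one has to be broken in `Fc1c(F)c(F)c(C[N+:5]([B-:2](F)(F)[CH2:3][CH:7]=[CH2:9])=[CH2:6])c(F)c1F>>Fc1c(F)c(F)c(C[N:5]([B:2](F)F)[CH2:6][CH2:9][CH:7]=[CH2:3])c(F)c1F`: C9-C6 forms and C3-B2 breaks. As drawn, from left to right, this step is a transfer of the allyl group from boron to the imine carbon within the adduct of an allylborane with an imine, over a ring of six, giving an aminoborane. Now the atoms, one at a time. B2 carries two fluorines, the allyl carbon C3 and N5. C3 is joined to C7, and C7 is double-bonded to C9, the methylene end of the allyl group. N5 is double-bonded to the methylene carbon C6 and also carries the pentafluorobenzyl group. B2 bears a formal negative charge and N5 a formal positive charge. Walk from B2 through C3, C7, C9, C6 and N5 and back to B2: these are the reacting atoms, six of them, and at the transition state they form a ring, in the shape of a boat.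

As drawn, C9-C7 drops to a single bond, C7-C3 rises to a double bond, and N5-C6 drops to a single bond. In the product C6 stands between N5 and C9, and C3 is the new methylene end. B2 and N5 carry no formal charge there. So the allyl group is joined to C6 through its other end, C9.

Energies and distances have to come from the calculation. Here the level is B3LYP-D3(BJ)/def2-SVP in the gas phase, energies are told in electronic energy and a barrier is measured from the minimum at the reactant end of the path, save where something else is named. By bond order is meant the Wiberg bond order in the IAO basis, by charge the IAO charge. How far apart do C9 and C6 stand near the start, and what does C3-B2 measure there? Once 3% of the stretch of the path in which the bonds change lies behind, the electronic energy at B3LYP-D3(BJ)/def2-SVP in the gas phase has come to 2.7 kcal/mol above the minimum at the reactant end of the path; C9-C6 measures 2.82 Å (bond order 0.06), C3-B2 measures 1.66 Å (0.82).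

Where on this stretch does the transition state lie? 47% of the stretch of the path in which the bonds change lies before the transition state. By the bond orders of C9-C6 and C3-B2, where does it stand? The two forming and breaking bonds have made 40% of their change in bond order at the transition state, on average: by that measure (under 40% early, over 60% late) it is central; where it lies on the way, in per cent of the stretch, is another measure. How high is the barrier? The path has a barrier of 9.9 kcal/mol in electronic energy above the minimum at the reactant end of the path at B3LYP-D3(BJ)/def2-SVP in the gas phase. And at a second level? There the step has a barrier of 13.7 kcal/mol in electronic energy above the minimum at the reactant end of the path at ωB97M-V/def2-TZVP//B3LYP-D3(BJ)/def2-SVP in the gas phase. The path has a single stage.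

Back to C9 and C6, and to B2 and C3: what do the two bonds measure further along? Once 76% of the stretch of the path in which the bonds change lies behind, the electronic energy at B3LYP-D3(BJ)/def2-SVP in the gas phase has come to 5.8 kcal/mol below the minimum at the reactant end of the path; C9-C6 measures 1.71 Å (bond order 0.87), C3-B2 measures 2.22 Å (0.18). The path goes on beyond the point at 76% of that stretch: the energy there is still 18.5 kcal/mol above the minimum at the product end of the path. The calculation gives a -24.3 kcal/mol reaction energy in electronic energy between the minima at the two ends of the path at B3LYP-D3(BJ)/def2-SVP in the gas phase.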